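Student: When people quote the barrier of this step, which number do they mean?

Tutor: Take the step as drawn, `O=[C:8]=[CH:2]Br.FC(F)[CH:3]=[O:7]>>O=[C:8]1[C@H:2](Br)[C@@H:3](C(F)F)[O:7]1`, and start with its bonds. C2-C3 forms, and C8-O7 forms. C2-C8 drops to a single bond, and C3-O7 drops to a single bond. C2 keeps its bromine, and C3 keeps the difluoromethyl group. The product `O=C1O[C@H](C(F)F)[C@H]1Br` carries a four-membered ring.

The step drawn here, read from left to right, is a [2+2] cycloaddition of a ketene with a carbonyl compound to a beta-lactone.

Between the two ends of this step lies a saddle point, and several questions about it stand open. How high is it? From what zero do we count that height? What becomes of the number when the kind of energy changes, when the level of theory changes, and when the medium changes?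

We need one convention to begin with: barriers are counted from the separated molecules; unless something else is named they are given in electronic energy, in the gas phase, at ωB97M-V/def2-TZVP//B3LYP-D3(BJ)/def2-SVP. On that footing, the calculation gives a barrier in electronic energy above the separated molecules at ωB97M-V/def2-TZVP//B3LYP-D3(BJ)/def2-SVP in the gas phase that comes to 17.3 kcal/mol.

Now let us change one thing at a time, beginning with the kind of energy. With the zero-point term included, we arrive at a barrier in electronic energy with zero-point energy above the separated molecules at ωB97M-V/def2-TZVP//B3LYP-D3(BJ)/def2-SVP in the gas phase that comes to 18.8 kcal/mol. Next along the way comes a barrier in enthalpy above the separated molecules at ωB97M-V/def2-TZVP//B3LYP-D3(BJ)/def2-SVP in the gas phase that comes to 18.1 kcal/mol.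

Free energy is the next kind to look at. The free energy of activation is the Gibbs energy of the saddle point minus that of the starting molecules, the quantity that enters the rate constant through transition state theory. For this saddle point, the first such number is a barrier in free energy (harmonic, 1 atm) above the separated molecules at ωB97M-V/def2-TZVP//B3LYP-D3(BJ)/def2-SVP in the gas phase that comes to 31.6 kcal/mol. A different treatment of the low modes brings us to a barrier in free energy (low modes after Grimme, 1 atm) above the separated molecules at ωB97M-V/def2-TZVP//B3LYP-D3(BJ)/def2-SVP in the gas phase that comes to 32.1 kcal/mol. Then we switch the standard state, and the harmonic treatment offers a barrier in free energy (harmonic, 1 M) above the separated molecules at ωB97M-V/def2-TZVP//B3LYP-D3(BJ)/def2-SVP in the gas phase that comes to 29.7 kcal/mol. With both choices made, the step has a barrier in free energy (low modes after Grimme, 1 M) above the separated molecules at ωB97M-V/def2-TZVP//B3LYP-D3(BJ)/def2-SVP in the gas phase that comes to 30.2 kcal/mol.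

Next, keep the structures as they are and vary the level of theory. With the saddle point and the minima on both sides kept as optimised at B3LYP-D3(BJ)/def2-SVP, the barrier in electronic energy above the separated molecules in the gas phase comes to 13.2 kcal/mol at B3LYP-D3(BJ)/def2-SVP, 16.1 kcal/mol at B3LYP/6-31G(d), 14.8 kcal/mol at M06-2X/6-31G(d), 17.5 kcal/mol at ωB97X-D/def2-SVP and 17.3 kcal/mol at ωB97M-V/def2-TZVP.

Each of the other levels can also be held against the one that produced the geometries. Set against B3LYP-D3(BJ)/def2-SVP, B3LYP/6-31G(d)//B3LYP-D3(BJ)/def2-SVP raises the barrier, counted from the separated molecules, by 3.0 kcal/mol, both in electronic energy in the gas phase. Set against B3LYP-D3(BJ)/def2-SVP, M06-2X/6-31G(d)//B3LYP-D3(BJ)/def2-SVP raises the barrier, counted from the separated molecules, by 1.7 kcal/mol, both in electronic energy in the gas phase. Set against B3LYP-D3(BJ)/def2-SVP, ωB97X-D/def2-SVP//B3LYP-D3(BJ)/def2-SVP raises the barrier, counted from the separated molecules, by 4.3 kcal/mol, both in electronic energy in the gas phase.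

Last comes the medium, tried with two continuum models in each of two solvents. Going from the gas phase to a conductor-like polarizable continuum model of acetonitrile at B3LYP-D3(BJ)/def2-SVP, in electronic energy, moves the barrier, counted from the separated molecules, by 0.5 kcal/mol, which counts as about the same. Going from the gas phase to the SMD (solvation model based on density) continuum model of acetonitrile at B3LYP-D3(BJ)/def2-SVP, in electronic energy, moves the barrier, counted from the separated molecules, by 0.3 kcal/mol, which counts as about the same. Going from the gas phase to a conductor-like polarizable continuum model of toluene at B3LYP-D3(BJ)/def2-SVP, in electronic energy, moves the barrier, counted from the separated molecules, by 0.3 kcal/mol, which counts as about the same. Going from the gas phase to the SMD (solvation model based on density) continuum model of toluene at B3LYP-D3(BJ)/def2-SVP, in electronic energy, moves the barrier, counted from the separated molecules, by 0.1 kcal/mol, which counts as about the same.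

That leaves the place where the step leads. The path shows a -35.1 kcal/mol reaction energy in electronic energy between the minima at the two ends of the path at B3LYP-D3(BJ)/def2-SVP in the gas phase. It also shows a -37.4 kcal/mol reaction energy in electronic energy between the minima at the two ends of the path at ωB97M-V/def2-TZVP//B3LYP-D3(BJ)/def2-SVP in the gas phase.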